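Three bonds go on the board in `CCO[C:3]#[CH:8].C1CO[BH:7]O1>>CCO[C:3](=[CH2:8])[B:7]1OCCO1`: C3-B7 forms, C8-H7 forms, and B7-H7 breaks. Let us read the left side slowly. C3 carries the ethoxy group through its oxygen, and C8 carries one hydrogen of its own. C3-C8 is drawn triple on the left and double on the right. B7 holds H7 and sits in a five-membered ring with two oxygens and two carbons. On the right, C3 carries the ethoxy group and B7, and C8 is a methylene end that now holds the former H7. As drawn, from left to right, this step is a hydroboration of an alkyne by a free monomeric borane, boron and hydrogen adding to one side over four centres.

We have one set of structures to work with. The saddle point and the minima on both sides were optimised at B3LYP-D3(BJ)/def2-SVP, and every other level on our list is a single point on those structures. How high does this step stand above the separated molecules? How far does that number differ from level to level? And what does each level make of the energy of the whole step?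

Before we write any number, we fix our convention: what follows is electronic energy at B3LYP-D3(BJ)/def2-SVP in the gas phase, with each barrier counted from the separated molecules, wherever nothing else is named.

We go through the levels one at a time, beginning with the two that share a name with the geometry's own method. Going from B3LYP-D3(BJ)/def2-SVP to B3LYP/6-31G(d)//B3LYP-D3(BJ)/def2-SVP, in electronic energy in the gas phase, raises the barrier, counted from the separated molecules, by 6.9 kcal/mol. For the neighbouring entry on our list, going from B3LYP-D3(BJ)/def2-SVP to B3LYP-D3(BJ)/6-31G(d)//B3LYP-D3(BJ)/def2-SVP, in electronic energy in the gas phase, raises the barrier, counted from the separated molecules, by 2.0 kcal/mol. Now we change the name on the board: going from B3LYP-D3(BJ)/def2-SVP to M06-2X/6-311+G(d,p)//B3LYP-D3(BJ)/def2-SVP, in electronic energy in the gas phase, raises the barrier, counted from the separated molecules, by 3.4 kcal/mol. Our next name brings another entry for this same saddle point: going from B3LYP-D3(BJ)/def2-SVP to PBE0-D3(BJ)/def2-SVP//B3LYP-D3(BJ)/def2-SVP, in electronic energy in the gas phase, lowers the barrier, counted from the separated molecules, by 6.3 kcal/mol. For the final name on our list, going from B3LYP-D3(BJ)/def2-SVP to ωB97M-V/def2-TZVP//B3LYP-D3(BJ)/def2-SVP, in electronic energy in the gas phase, raises the barrier, counted from the separated molecules, by 2.6 kcal/mol.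

Now the barriers themselves, in the same order of levels. Keeping the structures of the saddle point and of the minima on both sides as B3LYP-D3(BJ)/def2-SVP gave them, the barrier in electronic energy above the separated molecules in the gas phase is 32.6 kcal/mol at B3LYP-D3(BJ)/def2-SVP, 39.5 kcal/mol at B3LYP/6-31G(d), 34.6 kcal/mol at B3LYP-D3(BJ)/6-31G(d), 36.0 kcal/mol at M06-2X/6-311+G(d,p), 26.3 kcal/mol at PBE0-D3(BJ)/def2-SVP and 35.2 kcal/mol at ωB97M-V/def2-TZVP.

Now we turn to the two ends of the step, with the separate reactants on one side and `C=C(OCC)B1OCCO1` on the other. Our step carries a -60.3 kcal/mol reaction energy at B3LYP-D3(BJ)/def2-SVP in the gas phase, in electronic energy, between the separate, relaxed molecules of the two sides. For the same pair of ends we write a -57.0 kcal/mol reaction energy at B3LYP/6-31G(d)//B3LYP-D3(BJ)/def2-SVP in the gas phase, in electronic energy, between the separate, relaxed molecules of the two sides. Beneath that entry we put a -60.9 kcal/mol reaction energy at B3LYP-D3(BJ)/6-31G(d)//B3LYP-D3(BJ)/def2-SVP in the gas phase, in electronic energy, between the separate, relaxed molecules of the two sides. Our column continues with a -56.3 kcal/mol reaction energy at M06-2X/6-311+G(d,p)//B3LYP-D3(BJ)/def2-SVP in the gas phase, in electronic energy, between the separate, relaxed molecules of the two sides. Next to it we note a -64.5 kcal/mol reaction energy at PBE0-D3(BJ)/def2-SVP//B3LYP-D3(BJ)/def2-SVP in the gas phase, in electronic energy, between the separate, relaxed molecules of the two sides. The column ends with a -57.7 kcal/mol reaction energy at ωB97M-V/def2-TZVP//B3LYP-D3(BJ)/def2-SVP in the gas phase, in electronic energy, between the separate, relaxed molecules of the two sides.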